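`[CH3:7][OH:6].COc1cccc([C:5](C(F)F)=[O:3])c1`

The question is which bonds change when a small alcohol hands two hydrogens to an aryl ketone, and what barrier that step has.

The carbonyl carbon C5 of the ketone `COc1cccc(C(=O)C(F)F)c1` bears a difluoromethyl group and an aryl ring, and that ring carries a methoxy group meta to the carbonyl carbon. In the alcohol `[CH3:7][OH:6]`, the carbon C7 bears three hydrogens, among them H7, and the oxygen O6 bears H6. With its labels, the step reads `[CH3:7][OH:6].COc1cccc([C:5](C(F)F)=[O:3])c1>>[CH2:7]=[O:6].COc1cccc([C@H:5](C(F)F)[OH:3])c1`.

The ketone has a carbon-oxygen double bond, C5-O3, with no hydrogen on either atom, and the alcohol has hydrogens on both of its heavy atoms. Reading across the arrow, H7 leaves C7 and ends on C5, while H6 leaves O6 and ends on O3. One hydrogen thus passes from carbon to carbon and the other from oxygen to oxygen. Two bonds form, H7-C5 and H6-O3, and two break, H7-C7 and O6-H6. C5-O3 drops to a single bond, and C7-O6 rises to a double bond. The alcohol becomes the aldehyde `[CH2:7]=[O:6]`, and the ketone becomes the secondary alcohol `COc1cccc([C@@H:5]([OH:3])C(F)F)c1`. In that product C5 bears four different groups: the hydroxyl group, the former H7, the difluoromethyl group and the aryl ring, and the structure is drawn with one configuration at C5. The carbon skeleton of each partner stays as drawn, and the methoxy group and both fluorines stand outside the bonds that change. Formally the ketone is reduced and the alcohol oxidised, and the same step does both.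

No structure was relaxed in a solvent: each number there rests on single points at the gas-phase geometries and is set against the gas phase; energies are electronic, at B3LYP-D3(BJ)/def2-SVP, the barrier counted from the complex of the two partners; 0.5 kcal/mol or less counts as about the same. In the calculation, the passage of H7 and H6 from the alcohol to the ketone carries a barrier of 33.0 kcal/mol in the gas phase. In the conductor-like model acetonitrile lowers the barrier by 0.7 kcal/mol and toluene lowers it by 0.3 kcal/mol: the second counts as about the same as in the gas phase. In SMD acetonitrile lowers the barrier by 1.4 kcal/mol and toluene lowers it by 0.4 kcal/mol: the second counts as about the same as in the gas phase. The two continuum models part most for acetonitrile: SMD gives a barrier 0.7 kcal/mol lower than the conductor-like model. Charges are IAO charges. The named atoms are C5 and O3 of the ketone, C7 and O6 of the alcohol, and the two hydrogens H7 and H6; at them H7-C5 and H6-O3 form, H7-C7 and O6-H6 break, C5-O3 drops to a single bond and C7-O6 rises to a double bond. Signs aside, the named atoms bear 0.29 e less charge at the transition state than at the reactant end of the path. In every 100 steps computed alike whose named atoms bear over 0.10 e less charge, signs aside, at the transition state, acetonitrile in the conductor-like model lowers the barrier in 31, raises it in 34 and leaves it about the same in 35: this step belongs to the 31 with the lower barrier; in SMD acetonitrile lowers this step's barrier.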